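In `CO[C:4](=[S:2])[O:1][c:8]1ccc(OC(C)C)cc1>>CO[C:4]([S:2][c:8]1ccc(OC(C)C)cc1)=[O:1]`, the bond to be made is C8-S2 and the bond to be broken is C8-O1. The step drawn here, read from left to right, is a 1,3 shift of an aryl group from oxygen to sulfur in O-aryl thiono compounds. The reactant `CO[C:4](=[S:2])[O:1][c:8]1ccc(OC(C)C)cc1` is built around C4, a carbon with three neighbours: S2 through a double bond, O1 through a single bond, and the oxygen of a methoxy group through a single bond. S2 is a terminal atom in this molecule, with C4 as its one neighbour. O1 bridges two carbons, C4 and C8, by two single bonds. C8 belongs to a six-membered benzene ring; it bears no hydrogen, and its three neighbours are two ring carbons and O1. The ring carbon para to C8 carries an isopropoxy group, attached through its oxygen. O1 and S2 share C4 as a common neighbour, so the ring carbon C8 passes between two atoms of one chain, S2, C4 and O1. In the product `CO[C:4](=[O:1])[S:2][c:8]1ccc(OC(C)C)cc1`, S2 is the new bridge, joined to C4 and to C8 by single bonds, and O1 is the terminal atom, a carbonyl oxygen on C4. C4-S2 drops to a single bond, and O1-C4 rises to a double bond. Electronic energies in the gas phase, barriers from the reactant at its lowest located minimum; both levels on geometries from B3LYP-D3(BJ)/def2-SVP. At B3LYP-D3(BJ)/def2-SVP this step's barrier is 46.2 kcal/mol, at ωB97M-V/def2-TZVP 48.0 kcal/mol: a move by +1.8 kcal/mol. Computed alike, 253 steps of its class show a median move of +1.6 kcal/mol; the middle eight tenths reach from +1.0 kcal/mol to +2.2 kcal/mol: this step lies inside that span. What carries over to a next step computed alike is the barrier at B3LYP-D3(BJ)/def2-SVP plus the class's median, with an allowance of 0.6 kcal/mol, as an estimate of the barrier at ωB97M-V/def2-TZVP: the sum lay that near in eight of ten or more of the steps counted. With nothing added this step's barrier at B3LYP-D3(BJ)/def2-SVP lies 1.8 kcal/mol from the one at ωB97M-V/def2-TZVP; the class's median brings it to 47.8 kcal/mol, which is 0.2 kcal/mol off: within the allowance. The 253 steps counted include this step.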